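`[Pd:6]([C@H:1](C(OC)=O)[CH2:5]c1ncnc2n(Cc3cc(CCl)ccc3)cnc12)(<-[P:4](c1ccccc1)(c1ccccc1)c1ccccc1)[Cl:3]>>[PdH:6]<-1([Cl:3])(<-[CH:1](=[CH:5]1c1c2c(ncn1)n(Cc1cc(CCl)ccc1)cn2)C(OC)=O)<-[P:4](c1ccccc1)(c1ccccc1)c1ccccc1` At the far end of the drawing a chloromethyl group sits on a benzene ring, and a methylene link stands one ring carbon away from it. That link runs to a nitrogen of the imidazole half of a purine ring system. The pyrimidine half of the purine carries C5 on the carbon next to the ring fusion. C5 holds H5 and is bonded to C1, and C1 carries a methyl ester and is bonded to Pd6. In the end structure, the organic chain from the chloromethyl group to the ester keeps its atoms and their order. The step is a beta-hydride elimination at palladium. The ligands on Pd6 at the start include triphenylphosphine and chloride. Behind both geometries and energies stands OrbMol v2, a neural network potential. Which atoms change partners? As drawn, Pd6-H5 forms, and C5-H5 breaks; C5 joins Pd6 as part of the bound alkene. What does the metal hold at the start beyond the bonds on paper? At the start H5 and C5 are held by Pd6 in an agostic contact, which the drawing omits. Around the metal, which groups face which? At the start C1 stands across Pd6 from P4, at the end the former H5 from Cl3; rearranged forms were not examined. How far has the hydrogen travelled from carbon at the transition state, and how firmly does it sit on the metal there? C5-H5 is 1.22 Å before the step and 1.66 Å at the saddle point, and at the transition state Pd6-H5 is 1.55 Å, after the step 1.52 Å. How does the carbon pair sit on the metal along the way? Pd6-C5 moves from 2.28 Å before the step to 2.23 Å in the transition state, and Pd6-C1 measures 2.14 Å at the saddle, against 2.03 Å before the step and 2.29 Å after the step. What happens to the bond between the two carbons? C1-C5 passes from 1.48 Å through 1.41 Å at the saddle to 1.36 Å. What do the two remaining ligands do across the three points? Pd6-P4 runs from 2.34 Å before the step to 2.29 Å at the saddle point and to 2.24 Å after the step, and before the step Pd6-Cl3 is 2.32 Å, at the transition state 2.37 Å, after the step 2.40 Å. OrbMol v2 aims to copy ωB97M-V/def2-TZVPD; a small network trained at this level on like steps corrected the electronic energies. How do the substituents lie on the new alkene? At the end the two groups on the bound alkene stand on opposite sides of the double bond. Barriers count from the starting minimum, in gas-phase electronic energy. The step needs a climb of 2.4 kcal/mol to the saddle point. The path began from one starting conformer. The end lies at 0.2 kcal/mol against the start, which counts as level. In one direction, forward or back, the barrier is near the error of the method. The electronic energies contain no zero-point energy, while a hydrogen moves in this step. The earlier and later steps of the cycle were left out.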